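What does this step do, atom by atom, and what can I carry from it to a further step of the same class?

In the drawing, `[CH:3]#[N+:4][CH2-:1].CS(=O)(=O)[C:2](C)=[CH2:5]>>CS(=O)(=O)[C@:2]1(C)[CH2:1][N:4]=[CH:3][CH2:5]1`, C2 bears a methyl group and a methylsulfonyl group, and its doubly bonded neighbour C5 is a methylene end. The sulfur of that group stands directly on C2 and carries two oxygens and a further methyl group.

As drawn, from left to right, this step is a 1,3-dipolar cycloaddition of a nitrile ylide to an alkene.

The nitrile ylide, `[CH:3]#[N+:4][CH2-:1]`, has C3 with one hydrogen, triply bonded to N4, and N4 is joined to C1, which has two hydrogens. N4 has a formal positive charge and C1 a formal negative charge. The alkene is `[CH2:5]=[C:2](C)S(C)(=O)=O`. On the right stands one molecule, `C[C@:2]1(S(C)(=O)=O)[CH2:5][CH:3]=[N:4][CH2:1]1`, a five-membered ring with no formal charges, running from C2 through C1, N4, C3 and C5 and back to C2. C1-C2 is one new bond and C3-C5 the other. No bond breaks outright, and C5-C2 drops to a single bond. The triple bond of the ylide stands in the ring as a double bond between carbon and nitrogen. C2 is drawn with a defined configuration in the product.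

Both levels are run on one set of geometries, from B3LYP-D3(BJ)/def2-SVP; the comparison is of electronic energies in the gas phase; each reaction energy is taken between the separate, relaxed molecules of the two sides. This step's reaction energy reads -75.2 kcal/mol at M06-2X/def2-TZVP and -78.4 kcal/mol at ωB97M-V/def2-TZVP: the reaction energy shifts by -3.2 kcal/mol. Within the class, over 262 counted steps, shifts run from -4.3 kcal/mol to -3.4 kcal/mol in eight cases of ten, with a median of -3.8 kcal/mol; this step, one of those counted, lies over that span. On a further step of the class, take 3.8 kcal/mol off the value at M06-2X/def2-TZVP, and the result estimates its reaction energy at ωB97M-V/def2-TZVP, with a margin of 0.5 kcal/mol, as far as that span reaches from the median; that margin is on the change of level alone. On this step: -75.2 kcal/mol less 3.8 kcal/mol gives -79.0 kcal/mol; the value computed at ωB97M-V/def2-TZVP is -78.4 kcal/mol, 0.6 kcal/mol away, outside the margin.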